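I begin with the ring of atoms in which the bonds change, and to see it I write out the reaction: `F[C:8]([CH:9]=[CH2:7])=[CH2:3].C[C:5](c1ncco1)=[S:4]>>C[C@@:5]1(c2ncco2)[CH2:7][CH:9]=[C:8](F)[CH2:3][S:4]1`.

As drawn, from left to right, this step is a hetero-Diels-Alder reaction of a diene with a thiocarbonyl compound.

Now I walk round the atoms. In the diene, C3 is a methylene end joined to C8. C8 carries the fluorine and is joined to C9. C9 is joined to the other methylene end, C7. In the thiocarbonyl compound, C5 carries a methyl group and the oxazole ring, and it is double-bonded to S4. C7-C5 forms. C3-S4 forms. C5-S4 drops to a single bond. C7-C9 drops to a single bond. C8-C3 drops to a single bond. C9-C8 rises to a double bond. At the saddle point the reacting atoms form a ring of six atoms, and the shape is endo.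

Next I fix the geometries. The saddle point and the minima on both sides were optimised at B3LYP-D3(BJ)/def2-SVP. Every other level is a single point on those geometries. How high is the barrier at the geometry's own level? What does each other level give? How far does each value lie from the first one?

The level is B3LYP-D3(BJ)/def2-SVP in the gas phase, the energies are given in electronic energy and a barrier is counted from the separated molecules, unless something else is named. The calculation gives a barrier of 7.0 kcal/mol above the separated molecules, in electronic energy at B3LYP-D3(BJ)/def2-SVP in the gas phase. I take the level with the other basis set next. The single point there returns a barrier of 7.4 kcal/mol above the separated molecules, in electronic energy at B3LYP-D3(BJ)/6-31G(d)//B3LYP-D3(BJ)/def2-SVP in the gas phase. Now I change the name of the level entirely. That single point returns a barrier of 7.0 kcal/mol above the separated molecules, in electronic energy at PBE0-D3(BJ)/def2-TZVP//B3LYP-D3(BJ)/def2-SVP in the gas phase.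

Now the two sides of the step. I start again with the geometry's own level, which has a reaction energy that comes to -35.1 kcal/mol between the separate, relaxed molecules of the two sides, in electronic energy at B3LYP-D3(BJ)/def2-SVP in the gas phase. Beside it I put a reaction energy that comes to -34.1 kcal/mol between the separate, relaxed molecules of the two sides, in electronic energy at B3LYP-D3(BJ)/6-31G(d)//B3LYP-D3(BJ)/def2-SVP in the gas phase. The third entry is a reaction energy that comes to -40.5 kcal/mol between the separate, relaxed molecules of the two sides, in electronic energy at PBE0-D3(BJ)/def2-TZVP//B3LYP-D3(BJ)/def2-SVP in the gas phase.

I return to the barrier and keep the same order of levels. From B3LYP-D3(BJ)/def2-SVP to B3LYP-D3(BJ)/6-31G(d)//B3LYP-D3(BJ)/def2-SVP the barrier, counted from the separated molecules, moves by 0.4 kcal/mol: the two values count as about the same; both barriers are in electronic energy in the gas phase. One shift remains: from B3LYP-D3(BJ)/def2-SVP to PBE0-D3(BJ)/def2-TZVP//B3LYP-D3(BJ)/def2-SVP the barrier, counted from the separated molecules, moves by 0.0 kcal/mol: the two values count as about the same; both barriers are in electronic energy in the gas phase.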